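`CC[N+:3](=[CH2:7])[O-:9].C[C:6]([N+](=O)[O-])=[CH2:1]>>CC[N:3]1[CH2:7][CH2:1][C@@:6](C)([N+](=O)[O-])[O:9]1`

`COC(=O)C[N+:3](=[CH2:7])[O-:9].C[C:6]([N+](=O)[O-])=[CH2:1]>>COC(=O)C[N:3]1[CH2:7][CH2:1][C@@:6](C)([N+](=O)[O-])[O:9]1`

One class holds both reactions shown: taken from left to right as drawn, either one is a 1,3-dipolar cycloaddition of a nitrone to an alkene.

The single change between the two reactions is the group on N3: an ethyl group in the ethyl member, a (methoxycarbonyl)methyl group in the (methoxycarbonyl)methyl member. The left-hand side of each reaction holds two separate molecules. One is the nitrone, in which N3 carries a formal positive charge and a double bond to the methylene carbon C7, and O9 carries a formal negative charge. The other is the alkene, in which C6 bears a methyl group and a nitro group and is doubly bonded to the methylene carbon C1. The right-hand side of each reaction is one molecule with a ring of five atoms, running N3, C7, C1, C6, O9 and back to N3. In both members, C7-C1 forms and O9-C6 forms. C7-N3 drops to a single bond, and C1-C6 drops to a single bond. The formal charges on N3 and O9 are gone on the right-hand side. On each side, the changed group is bonded directly to N3, an atom whose bonds change. The ester function of the (methoxycarbonyl)methyl group stands one carbon away from N3.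

The level B3LYP-D3(BJ)/def2-SVP and electronic energy are common to the four reaction energies; structures are not part of the comparison: reactants and products are the gas-phase ones in both media; reaction energies are ranked with their signs, the more negative being the lower, and not ranked at 1.0 kcal/mol or less apart; either member's reaction energy is a difference between the separate, relaxed molecules of the two sides: right-hand side less left-hand side. The ethyl member's reaction energy in the gas phase amounts to -36.0 kcal/mol, the (methoxycarbonyl)methyl member's to -39.7 kcal/mol; the two differ by 3.7 kcal/mol, with the (methoxycarbonyl)methyl member the lower. The reaction energies in a conductor-like polarizable continuum model of toluene are -33.8 kcal/mol (the ethyl member) and -36.8 kcal/mol (the (methoxycarbonyl)methyl member); the difference comes to 3.0 kcal/mol, and the lower value belongs to the (methoxycarbonyl)methyl member. Subtracting the ethyl member's reaction energy from the (methoxycarbonyl)methyl member's gives the energy of a formal exchange: the (methoxycarbonyl)methyl member's reaction forwards, the ethyl member's backwards. As the medium changes, the ethyl member's reaction energy shifts by +2.2 kcal/mol, the (methoxycarbonyl)methyl member's by +2.9 kcal/mol; the difference reads -3.7 kcal/mol in the gas phase and -3.0 kcal/mol in the conductor-like model of toluene and so changes by 0.7 kcal/mol. The count for this class covers 286 pairs built from 353 reactions: 0.4 kcal/mol is the median size of a difference's change, 2.1 kcal/mol that of a reaction energy's shift; in eight pairs out of ten the change is 0.7 kcal/mol or less; of 195 pairs with a lower member in the gas phase, that member is still the lower in the conductor-like model of toluene in 176, the other one in none, and the call is too close in 19; this pair was itself counted. For a pair of the class that was not counted, estimate the difference in the conductor-like model of toluene by the one in the gas phase; eight times out of ten the two lie within 0.7 kcal/mol; the lower member stays the lower in 176 of 195 pairs that can be ranked; one reaction energy alone shifts by 2.1 kcal/mol in the median, at least double the 0.4 kcal/mol of a difference; agreement between the two settings is counted; the accuracy of the continuum model is a separate matter. In this pair the difference changes by 0.7 kcal/mol, within the rule's 0.7 kcal/mol; in the gas phase as in the conductor-like model of toluene, the lower reaction energy belongs to the (methoxycarbonyl)methyl member.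

How often such an estimate holds was counted on some computed cases of the class; for further cases it may hold less often.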